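Start with what sits on the reacting atoms in `CCS[C@H]1C[C@H:7]2[CH:3]=[N:1][C@@H:5]1[N:2]=[N:4]2>>CCS[C@H]1C[CH:7]=[CH:3][N:1]=[CH:5]1.[N:4]#[N:2]`: C5 carries one hydrogen and is joined to the ring carbon with the ethylthio group, and C7 carries one hydrogen and is joined to a ring methylene. The step drawn here, read from left to right, is a retro-Diels-Alder loss of dinitrogen from the bicyclic adduct of an azine and an alkene. The reactant has C5 and C7 as bridgeheads, with three two-atom bridges between them: N2 and N4 joined by a double bond, C3 and N1 joined by a double bond, and the ethylthio-bearing carbon joined to the methylene. Two molecules stand on the product side. One is dinitrogen, made of N2 and N4. The other is a six-membered ring with one nitrogen, N1, and five carbons: C5, C3, C7, the methylene and the ethylthio-bearing carbon. Two bonds break, C7-N4 and N2-C5, and no new pair of atoms becomes bonded. N4-N2 rises to a triple bond. C7-C3 rises to a double bond, and so does C5-N1. N1-C3 drops to a single bond. All energies are electronic energies in the gas phase; the two levels differ in how the energy is computed, not in the structures: the geometries are those of B3LYP-D3(BJ)/def2-SVP; reaction energies are differences between the separate, relaxed molecules of the two sides. This step's reaction energy reads -32.9 kcal/mol at B3LYP-D3(BJ)/def2-SVP and -35.7 kcal/mol at ωB97M-V/def2-TZVP; that is a shift of -2.8 kcal/mol. Within the class, over 538 counted steps, the shift has a median of -3.1 kcal/mol, eight of ten from -3.6 kcal/mol to -2.4 kcal/mol; this step, one of those counted, lies inside that span. On a further step of the class, take 3.1 kcal/mol off its reaction energy at B3LYP-D3(BJ)/def2-SVP to estimate the one at ωB97M-V/def2-TZVP, with a margin of 0.7 kcal/mol, that span's farthest reach from its median; such a margin covers the move from one level to the other and says nothing of the error left at the second. On this step: -32.9 kcal/mol less 3.1 kcal/mol gives -36.0 kcal/mol; the calculation at ωB97M-V/def2-TZVP has -35.7 kcal/mol, 0.3 kcal/mol away, inside the margin.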